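A: Take the reaction `C(N(C)C(CNC(=O)c1ccc(-[c:4]2[n:11][n:8][c:1]([n:5][n:2]2)C)cc1)=O)C(O)=O.O([CH:3]=[CH2:10])C>>[CH2:10]1[C@@H:3]([C@@:1]2(C)[N:5]=[N:2][C@:4]1(c1ccc(cc1)C(=O)NCC(=O)N(CC(=O)O)C)[N:11]=[N:8]2)OC`. C4-C10 and C1-C3 form, and C10-C3 falls to a single bond.

B: What happens in the substrate?

A: In kind, the step is a cycloaddition of an alkene to a tetrazine, as far as the bicycle that still holds nitrogen. The substrate carries a ring of six atoms, four of them nitrogen. Around that ring, N2-C4, C4-N11, C1-N5 and C1-N8 each drop to a single bond, and N5-N2 and N11-N8 each rise to a double bond.

B: What sits on the reacting atoms?

A: C1 bears a methyl group, and C4 bears a benzene ring that carries the amide chain. In the methyl vinyl ether, C3 bears the methoxy group and C10 is the methylene end.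

B: Then C4 meets the methylene end and C1 meets the methoxy-bearing carbon. Do the two new bonds form evenly, or has one come further at the transition state?

A: C4-C10 at the saddle point, 1.98 Å, is shorter than C1-C3, 2.29 Å. The product has a C4-C10 separation of 1.55 Å at the product end and a C1-C3 distance of 1.56 Å at the product end of the path.

B: What do the bond orders say?

A: In this discussion, GFN2-xTB supplied the Wiberg bond orders and the charges. The new bonds show a C4-C10 bond order of 0.41 at the saddle and a C1-C3 bond order of 0.23. The vinyl carbons have a C10-C3 bond order of 1.45. The nitrogen pairs show an N5-N2 bond order of 1.56 and an N11-N8 bond order of 1.54. Around C4 the ring has an N2-C4 bond order of 1.16 and a C4-N11 bond order of 1.19. Around C1 it has a C1-N5 bond order of 1.25 and a C1-N8 bond order of 1.26.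

B: Which partner gives electrons to the other?

A: The methyl vinyl ether has given up electron density at the transition state, and the substrate has taken up electron density at the saddle point.

B: How high is the climb?

A: For the energies, gas-phase electronic energy is meant, counted from the partners' complex. Behind energies and geometries stands OrbMol v2, a neural network potential. The potential approximates ωB97M-V with def2-TZVPD. Energies and geometries both include a correction from a small network taught on like steps at the potential's target DFT level. The calculation gives an activation barrier of 21.2 kcal/mol. A single arrangement and conformer of the partners was followed, and a lower one may exist.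

B: And the bicycle that holds nitrogen, where does it stand in energy?

A: For the whole step there is an energy change of -13.4 kcal/mol between the path's two minima.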